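Look at the reaction as drawn: `C1CO[B:4]([CH2:7][C:9]#[C:1]C2CC2)O1.C[CH:6]=[O:3]>>C[C@H:6]([C:1](C1CC1)=[C:9]=[CH2:7])[O:3][B:4]1OCCO1`. Start with what sits on the reacting atoms. B4 stands in a five-membered ring with two oxygens, and it also carries the methylene carbon C7. C7 is joined to C9, C9 holds the triple bond to C1, and C1 bears a cyclopropyl ring. In the other molecule, C6 is the carbonyl carbon, double-bonded to O3, with a methyl group and a hydrogen on it. Partner A is `[C:9](#[C:1]C1CC1)[CH2:7][B:4]1OCCO1`, which bears C1, B4, C7 and C9, and partner B is `C[CH:6]=[O:3]`, which bears O3 and C6. As drawn, from left to right, this step is a propargylboration of an aldehyde, in which the far end of the triple bond takes the carbonyl carbon over a ring of six.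

Now, what has to change? Two bonds form, C1-C6 and B4-O3, and C7-B4 breaks. Comparing the two sides of the drawing, you see C1-C9 drop to a double bond, C9-C7 rise to a double bond and O3-C6 drop to a single bond. So what does the saddle point look like? In the optimised structure the reacting atoms form a ring of six, with 2.14 Å for C1-C6 and 1.50 Å for B4-O3 and 1.77 Å for C7-B4 at the transition state.

How far has each bond come? For this question, note that the bond orders are of Wiberg's kind, in the IAO basis and the charges are IAO charges, at B3LYP-D3(BJ)/def2-SVP. Which new bond has come further? At the transition state, C1-C6 is less advanced than B4-O3. In figures, B4-O3 has made 66% of its change in bond order at the transition state, while C1-C6 has made 35% of its change in bond order. And the bond that breaks? C7-B4 has made 34% of its change in bond order. Where on the path does that leave you? On average the three forming and breaking bonds stand at 45% of their change in bond order, and the saddle point is central.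

Which partner gives electrons? Partner B has given up 0.08 e of charge at the transition state, and partner A has taken up 0.08 e of charge at the transition state.

Now turn to the energies. For these, the level is ωB97M-V/def2-TZVP//B3LYP-D3(BJ)/def2-SVP in the gas phase, the energies are given in electronic energy and a barrier is counted from the separated molecules, unless something else is named. What does it cost to bend each partner into shape? The electronic distortion energy of partner B at B3LYP-D3(BJ)/def2-SVP in the gas phase, 14.2 kcal/mol, is smaller than that of partner A, 47.7 kcal/mol. Set against that cost is an electronic interaction energy of -62.1 kcal/mol between the two distorted partners at the transition state at B3LYP-D3(BJ)/def2-SVP in the gas phase. How high is the climb, then? The calculation gives a barrier that comes to 4.8 kcal/mol in electronic energy above the separated molecules at ωB97M-V/def2-TZVP//B3LYP-D3(BJ)/def2-SVP in the gas phase. And where does the step end? It ends with a -40.5 kcal/mol reaction energy in electronic energy between the separate, relaxed molecules of the two sides at ωB97M-V/def2-TZVP//B3LYP-D3(BJ)/def2-SVP in the gas phase.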